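In the step drawn as `Cc1ccc(-c2ccc(-[c:7]3[n:3][n:6][n:4](C)[n:9]3)o2)cc1>>Cc1ccc(-c2ccc([C:7]#[N+:9][N-:4]C)o2)cc1.[N:3]#[N:6]`, C7 of the tetrazole bears a furan ring, joined through the furan carbon beside the ring oxygen, and N4 bears a methyl group. The furan carbon on the other side of that oxygen carries a para-methylphenyl group, and the furan ring stands between this aryl group and C7. The ring atoms N3, N6 and N9 carry no group at all. The tetrazole itself is a five-membered ring of one carbon and four nitrogens. Within it, C7 has N3 and N9 as neighbours, N4 has N6 and N9, and N3 is bonded to N6. The step drawn here, read from left to right, is a loss of dinitrogen from a 2,5-disubstituted tetrazole to a nitrile imine.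

Two ring bonds break in this step: C7-N3 and N4-N6. They stand on either side of the N3-N6 link, so that pair of nitrogens leaves the ring as one unit. It appears as dinitrogen, `[N:3]#[N:6]`, in which N3-N6 is drawn as a triple bond. The ring atoms C7, N9 and N4 stay connected as a chain in the nitrile imine `C[N-:4][N+:9]#[C:7]c1ccc(-c2ccc(C)cc2)o1`, with N9 as its middle atom. N9 has both of its ring neighbours still bonded to it. In the chain, C7-N9 is drawn as a triple bond, N9 carries a formal positive charge and N4 a formal negative charge. C7 goes from a ring carbon with two nitrogen neighbours to a carbon with N9 as its single nitrogen neighbour, and it still bears the furan ring. N4 goes from a ring nitrogen bonded to N6 and N9 to a chain end bonded to N9, and it still bears the methyl group. The furan ring and the para-methylphenyl group pass into the nitrile imine as they stand in the tetrazole. Each connection in the two products is already present in the reactant, and one molecule gives two.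

Counted from the minimum at the reactant end of the path, the energies are electronic, at B3LYP-D3(BJ)/def2-SVP in the gas phase; how far a bond has come is measured by the share made of its change in Wiberg bond order from end to end of the path. The barrier comes to 43.4 kcal/mol, the reaction energy to +21.3 kcal/mol. At the saddle point C7-N3 measures 1.81 Å (bond order 0.53) and N4-N6 measures 2.10 Å (bond order 0.37). On the mean the two breaking bonds have come 66% of their way at the saddle point; the 328 steps of its class computed alike show a median of 68%, eight of ten between 67% and 71%: this step lies at the lower edge of that span, within a point of its end. Of these steps the half with a reaction energy of +20.2 kcal/mol or under has its saddle points at a median of 68%, the other half at 68%: within a point of each other: in this class the two halves do not part; this step is of the more uphill half. Three classes computed alike, in the order of their median reaction energies, each with that median and with the median of how far the bonds have come at its saddle points: 61 steps of the kind a 1,3-dipolar cycloaddition of a nitrile sulfide to a nitrile: -51.8 kcal/mol, 19%; 68 steps of the kind a 1,3-dipolar cycloaddition of a nitrone to a nitrile: -16.6 kcal/mol, 40%; this step's own class, 328 steps: +20.2 kcal/mol, 68%. In this step's class the bonds have come within 3 points of the class's median in eight of ten or more of the steps: so much to allow for on a next step of the class.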